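`CC(=O)/[CH:4]=[CH:3]/[CH:1]=[CH2:6].Clc1ccccc1[CH:8]=[O:2]`

An acetyl group sits on C4, one end of the chain of four carbons C4, C3, C1 and C6, whose two double bonds are C3-C4 and C6-C1. The other end, C6, is a methylene end with nothing but hydrogen on it. In the second molecule, C8 is an aldehyde carbon, doubly bonded to O2, and it bears a benzene ring with chlorine on the ring carbon next to the point of attachment. The reaction as drawn is `CC(=O)/[CH:4]=[CH:3]/[CH:1]=[CH2:6].Clc1ccccc1[CH:8]=[O:2]>>CC(=O)[C@H:4]1[CH:3]=[CH:1][CH2:6][C@H:8](c2ccccc2Cl)[O:2]1`. The step drawn here, read from left to right, is a hetero-Diels-Alder reaction of a diene with a heterodienophile. Bonds C6-C8 and C4-O2 form, and a ring of six atoms closes with O2 as its one heteroatom. C1-C3 rises to a double bond. C6-C1, C3-C4 and C8-O2 each drop to a single bond. In the product, the acetyl group stands on C4 and the chlorinated ring on C8, and O2 links these two carbons. The transition state in the calculation is exo.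

How high does this saddle point lie above the two separate molecules? Is that height one number, or does it depend on the kind of energy quoted? And where does the step end?

Throughout, energies are given in electronic energy at ωB97M-V/def2-TZVP//B3LYP-D3(BJ)/def2-SVP in the gas phase and a barrier is counted from the separated molecules, unless something else is named. The calculation finds a 25.5 kcal/mol barrier at ωB97M-V/def2-TZVP//B3LYP-D3(BJ)/def2-SVP in the gas phase, in electronic energy, above the separated molecules. Zero-point energy comes in next, and the saddle point then has a 27.2 kcal/mol barrier at ωB97M-V/def2-TZVP//B3LYP-D3(BJ)/def2-SVP in the gas phase, in electronic energy with zero-point energy, above the separated molecules. Going from electronic energy to electronic energy with zero-point energy at B3LYP-D3(BJ)/def2-SVP in the gas phase raises the barrier, counted from the separated molecules, by 1.7 kcal/mol. Enthalpy is the next kind of energy, with a 26.3 kcal/mol barrier at ωB97M-V/def2-TZVP//B3LYP-D3(BJ)/def2-SVP in the gas phase, in enthalpy, above the separated molecules. Going from electronic energy to enthalpy at B3LYP-D3(BJ)/def2-SVP in the gas phase moves the barrier, counted from the separated molecules, by 0.8 kcal/mol: the two values count as about the same. Free energy follows, and the harmonic treatment yields a 40.9 kcal/mol barrier at ωB97M-V/def2-TZVP//B3LYP-D3(BJ)/def2-SVP in the gas phase, in free energy (harmonic, 1 atm), above the separated molecules. Going from electronic energy to free energy (harmonic, 1 atm) at B3LYP-D3(BJ)/def2-SVP in the gas phase raises the barrier, counted from the separated molecules, by 15.4 kcal/mol. With the low modes treated after Grimme, the saddle point has a 42.0 kcal/mol barrier at ωB97M-V/def2-TZVP//B3LYP-D3(BJ)/def2-SVP in the gas phase, in free energy (low modes after Grimme, 1 atm), above the separated molecules. The standard state of a dissolved species is the fixed concentration to which its free energy is referred. On that footing, the harmonic treatment yields a 39.0 kcal/mol barrier at ωB97M-V/def2-TZVP//B3LYP-D3(BJ)/def2-SVP in the gas phase, in free energy (harmonic, 1 M), above the separated molecules. The treatment after Grimme, on the same footing, yields a 40.1 kcal/mol barrier at ωB97M-V/def2-TZVP//B3LYP-D3(BJ)/def2-SVP in the gas phase, in free energy (low modes after Grimme, 1 M), above the separated molecules.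

The step has a reaction energy of -14.7 kcal/mol at B3LYP-D3(BJ)/def2-SVP in the gas phase, in electronic energy, between the minima at the two ends of the path. It ends with a reaction energy of -19.9 kcal/mol at ωB97M-V/def2-TZVP//B3LYP-D3(BJ)/def2-SVP in the gas phase, in electronic energy, between the minima at the two ends of the path.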